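Look at the drawing with me: `C[C:7](C)=[C:8]=O.Cl[C:2]#[CH:4]>>C[C:7]1(C)[C:8](=O)[C:2](Cl)=[CH:4]1`. What sits at the reacting atoms? You find two methyl groups on C7, an oxygen on C8, a chlorine on C2 and a hydrogen on C4. As drawn, from left to right, this step is a [2+2] cycloaddition of a ketene with an alkyne to a cyclobutenone. Which molecule brings what? The ketene `C[C:7](C)=[C:8]=O` has C7 double-bonded to C8, and C8 double-bonded to its oxygen. The alkyne `Cl[C:2]#[CH:4]` has a triple bond between C2 and C4. Which bonds form? Two bonds form between the molecules: C7-C4 and C8-C2. And the bonds already there? C7-C8 drops to a single bond, and C2-C4 is a double bond in the product. What do you draw at the end? The product `C[C:7]1(C)[C:8](=O)[C:2](Cl)=[CH:4]1` is a four-membered ring, in the order C7, C8, C2, C4. Every barrier here is an electronic energy at B3LYP-D3(BJ)/def2-SVP; the geometries are those optimised in the gas phase, and a solvent model enters by single-point energies on them; each barrier stands above the separated molecules. For this step the calculation gives a barrier of 24.1 kcal/mol in the gas phase and of 22.2 kcal/mol in a conductor-like polarizable continuum model of acetonitrile: the change of medium shifts the barrier by -1.9 kcal/mol. With 80 steps of this class counted, eight of ten shifts lie from -3.2 kcal/mol to -0.4 kcal/mol, around a median of -1.7 kcal/mol; this step belongs to those counted and lies within that span. Should a further step of the class come up, take 1.7 kcal/mol off the value in the gas phase, and the result estimates that step's barrier in the conductor-like model of acetonitrile, the margin being 1.5 kcal/mol (so far does the span reach from its median); the margin speaks of the shift alone and leaves open whether the continuum model is right; with 1.5 kcal/mol of margin on 1.7 kcal/mol, eight cases of ten share the sign of the shift, while its size runs from -3.2 kcal/mol to -0.4 kcal/mol. For the step at hand, 24.1 kcal/mol less 1.7 kcal/mol gives 22.4 kcal/mol, and the calculation in the conductor-like model of acetonitrile has 22.2 kcal/mol; the gap, 0.2 kcal/mol, lies inside the margin; with nothing taken off the gap would be 1.9 kcal/mol.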